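Two bonds form and two break in `Fc1cc(F)cc([CH2:7][OH:9])c1.C[C:8](C(F)(F)F)=[O:3]>>Fc1cc(F)cc([CH:7]=[O:9])c1.C[C@@H:8](C(F)(F)F)[OH:3]`: H7-C8 forms, H9-O3 forms, H7-C7 breaks and O9-H9 breaks. As drawn, from left to right, this step is an uncatalysed transfer of two hydrogens from an alcohol to a carbonyl group.

The alcohol, `[OH:9][CH2:7]c1cc(F)cc(F)c1`, is a primary benzylic alcohol: a benzene ring carries the carbon C7 and two fluorine atoms, each fluorine meta to C7, with one ring carbon bearing hydrogen between them. C7 bears the ring, O9 and two hydrogens, of which H7 is the one that moves; the other stays on C7 throughout. O9 bears C7 and H9. The carbonyl partner, `C[C:8](=[O:3])C(F)(F)F`, is trifluoroacetone, a ketone: C8 carries a methyl group and a trifluoromethyl group and is doubly bonded to O3, and neither C8 nor O3 bears any hydrogen. The two hydrogens start on neighbouring atoms of the alcohol, one on carbon and one on oxygen, and end on neighbouring atoms of the carbonyl group. H7 passes between the two carbons: H7-C7 breaks and H7-C8 is the new bond. H9 passes between the two oxygens: O9-H9 breaks and H9-O3 is the new bond. C7-O9 rises to a double bond, and C8-O3 drops to a single bond. The benzene ring, the fluorine atoms, the methyl group and the trifluoromethyl group stay outside the list of changing bonds. In the aldehyde `[O:9]=[CH:7]c1cc(F)cc(F)c1`, C7 now bears the ring, one hydrogen and a doubly bonded O9. In the secondary alcohol `C[C@H:8]([OH:3])C(F)(F)F`, C8 is a stereocentre, drawn in one configuration, and now bears the former H7 and a hydroxyl oxygen, O3, that carries H9.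

Counted from the separated molecules: electronic energies, gas phase, geometries from B3LYP-D3(BJ)/def2-SVP throughout. At B3LYP-D3(BJ)/def2-SVP this step's barrier is 15.4 kcal/mol, at B3LYP-D3(BJ)/def2-TZVP 21.3 kcal/mol: a move by +5.9 kcal/mol. In its class, 51 steps computed alike, the same change comes to +5.4 kcal/mol in the median and to between +4.7 kcal/mol and +6.1 kcal/mol in eight of ten: this step lies inside that span. In eight of ten or more of these steps the class's median, added to the barrier at B3LYP-D3(BJ)/def2-SVP, gave the barrier at B3LYP-D3(BJ)/def2-TZVP to within 0.7 kcal/mol: on a next step of the class computed alike allow for that much. On this step itself 15.4 kcal/mol with the median added gives 20.8 kcal/mol, 0.5 kcal/mol from the 21.3 kcal/mol at B3LYP-D3(BJ)/def2-TZVP: within that allowance; with nothing added the two barriers lie 5.9 kcal/mol apart; this step is itself among the 51 steps counted.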